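`c1ccc([C:9]2=[CH:2][C@@H:6]3O[C@H:4]2[CH:3]=[CH:8]3)nc1>>[CH:8]#[CH:3].c1ccc(-[c:9]2[cH:4]o[cH:6][cH:2]2)nc1`

`c1cc([C:9]2=[CH:2][C@@H:6]3O[C@H:4]2[CH:3]=[CH:8]3)co1>>[CH:8]#[CH:3].c1cc(-[c:9]2[cH:4]o[cH:6][cH:2]2)co1`

The two reactions drawn here belong to one class: read from left to right, each is a retro-Diels-Alder loss of an alkyne from a 7-oxanorbornadiene to a furan.

The core stays the same in the 2-pyridyl member and the 3-furyl member: a six-membered carbon ring with an oxygen bridge across it and two carbon-carbon double bonds in the ring. The bridgehead carbons are C4 and C6, each bonded to the bridging oxygen. One double bond joins C3 and C8, the other C9 and C2. The same bonds change in both members. C4-C3 breaks and C6-C8 breaks, which cuts the C3 and C8 pair out of the ring. C8-C3 rises to a triple bond, C4-C9 and C2-C6 each rise to a double bond, and C9-C2 drops to a single bond. The oxygen bridge keeps both its bonds and ends up in a furan ring. The products are acetylene, made of C8 and C3, and a furan that carries the group on C9. That group is the one change. In the 2-pyridyl member it is a pyridine ring, attached through the carbon next to its nitrogen. In the 3-furyl member it is a furan ring, attached through a carbon one atom removed from its oxygen. C9 stands in neither breaking bond, and it is bonded directly to C4, one end of C4-C3.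

The zero of both barriers is the reactant at its lowest located minimum; gaps of 1.0 kcal/mol or less are left uncalled; the barriers are given at B3LYP-D3(BJ)/def2-SVP, in the gas phase, all of them; both kinds of energy are computed on one set of geometries, optimised at B3LYP-D3(BJ)/def2-SVP, with the harmonic frequencies from there; 298.15 K and 1 atm, ideal gas, are the conditions of the free energies.

In electronic energy the calculation gives 36.6 kcal/mol for the 2-pyridyl member and 38.1 kcal/mol for the 3-furyl member; the gap is 1.5 kcal/mol, and the lower barrier is the 2-pyridyl member's.

The 2-pyridyl member's barrier stands at 32.9 kcal/mol and the 3-furyl member's at 34.0 kcal/mol in free energy; the gap is 1.1 kcal/mol, and the lower barrier is the 2-pyridyl member's.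

The change from electronic energy to free energy moves the 2-pyridyl member's barrier by -3.7 kcal/mol and the 3-furyl member's by -4.1 kcal/mol; the gap, the 3-furyl member's barrier less the 2-pyridyl member's, goes from +1.5 kcal/mol to +1.1 kcal/mol: a move of 0.4 kcal/mol.

Across 202 counted pairs of 157 reactions in this class, the sizes of the moves have these medians: 3.7 kcal/mol for a barrier, 0.2 kcal/mol for a gap; for eight of ten gaps the move is 0.5 kcal/mol or less; where the gap is called in electronic energy, in 95 pairs, the order holds in free energy in 82, turns in none and is too close to call in 13; this pair is one of those counted.

When a further pair of the class is taken up, the gap in free energy is estimated as the gap in electronic energy, plus or minus 0.5 kcal/mol in eight cases of ten; a barrier by itself moves by 3.7 kcal/mol in the median, at least twice as far as a gap (0.2 kcal/mol); none of these numbers says how accurate the harmonic treatment is.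

With 0.4 kcal/mol, the move of this pair's gap lies within the allowance of 0.5 kcal/mol; the 2-pyridyl member has the lower barrier in electronic energy and in free energy alike: the order holds.

How often such an estimate holds was counted on some computed cases of the class; for further cases it may hold less often.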